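In `CC[CH:6]=[N+:5]=[N-:7].COC[C:1]#[C:8]C>>CC[C@H:6]1[N:5]=[N:7][C:1](COC)=[C:8]1C`, an ethyl group and one hydrogen sit on the carbon C6 of the diazo compound, a methoxymethyl group sits on the alkyne carbon C1, and a methyl group sits on the alkyne carbon C8. As drawn, from left to right, this step is a 1,3-dipolar cycloaddition of a diazo compound to an alkyne. The diazo compound is an open chain of C6, N5 and N7, in which C6 is double-bonded to N5, the central N5 carries a formal positive charge and the terminal N7 a formal negative charge. In the alkyne, the methylene carbon on C1 bears the methoxy oxygen. Two bonds form: C6-C8 joins the diazo carbon to the alkyne carbon with the methyl group, and N7-C1 joins the terminal nitrogen to the alkyne carbon with the methoxymethyl group. C6-N5 drops to a single bond, and the triple bond C8-C1 drops to a double bond. The product is a neutral five-membered ring of C6, N5, N7, C1 and C8. In it, C6 is a stereocentre with four different substituents, drawn with one defined configuration. Nothing was optimised in a solvent model: the gas-phase geometries are kept, and the energy in such a model is computed on them as they are; the zero of every barrier is the separated molecules; all barriers rest on electronic energies from B3LYP-D3(BJ)/def2-SVP. In the gas phase this step's barrier is 11.7 kcal/mol; in a conductor-like polarizable continuum model of toluene it is 12.3 kcal/mol: a change of +0.6 kcal/mol. Looking at all 739 counted steps of this class, the median of the shifts is +1.0 kcal/mol, and +0.1 kcal/mol to +1.7 kcal/mol is the span of eight in ten; this step is not one of the counted; it lies within that span. For a further step that belongs to this class, the class's rule gives that step's barrier in the conductor-like model of toluene as the one in the gas phase plus 1.0 kcal/mol; the margin on that is 0.9 kcal/mol (so far does the span reach from its median); that margin is on the change of medium alone; more than half of the median shift is margin here (0.9 kcal/mol of 1.0 kcal/mol): the direction carries to a further step, the size much less so. For the step at hand, 11.7 kcal/mol plus 1.0 kcal/mol gives 12.7 kcal/mol, beside 12.3 kcal/mol computed in the conductor-like model of toluene, and that leaves 0.4 kcal/mol, inside the margin; without the 1.0 kcal/mol of the rule the gap is 0.6 kcal/mol.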